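The reactant `[O:5]=[C:8]1[C@H:3]2[CH:10]=[CH:7][C@@H:6]1[NH:2]2` is a bicyclic ketone. The carbonyl carbon C8 bears O5 and is bonded to the two bridgehead carbons C3 and C6. The same two bridgeheads are joined by the nitrogen N2, which carries a hydrogen, and also by the two-carbon bridge that holds the double bond C10-C7. So C3 and C6 each have three ring neighbours: C8, N2 and one alkene carbon.

The product `[O:5]=[c:8]1[nH:2][cH:6][cH:7][cH:10][cH:3]1` is a single six-membered ring in which C8, still bearing O5, stands between N2 and C3. Reading one drawing against the other gives the list of changes. C8-N2 forms. C8-C6 breaks. N2-C3 breaks. N2 stays on C6 and C8 stays on C3, so the carbonyl carbon and the nitrogen trade partners. The whole change is `[O:5]=[C:8]1[C@H:3]2[CH:10]=[CH:7][C@@H:6]1[NH:2]2>>[O:5]=[c:8]1[nH:2][cH:6][cH:7][cH:10][cH:3]1`, and the reacting atoms make a ring of six in the transition state.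

Three questions are open. Where do the atoms stand at the start of the stretch in which the bonds change? In what sequence do the three bonds change? Where does the transition state lie, and how high?

Some conventions come in front of any number. For the energies, the level is B3LYP-D3(BJ)/def2-SVP in the gas phase and the energies are given in electronic energy, unless something else is named; a barrier is counted from the minimum at the reactant end of the path. For the electronic quantities, the charges are IAO charges and the bond orders are of Wiberg's kind, in the IAO basis.

The thing to look at near the reactant end is the distance between C8 and N2, two atoms with no bond drawn between them in the reactant, and beside it the two bonds that are to be given up. The calculation gives that at 1% of the stretch of the path in which the bonds change the electronic energy at B3LYP-D3(BJ)/def2-SVP in the gas phase is 6.5 kcal/mol above the minimum at the reactant end of the path, with C8-N2 at 1.93 Å (bond order 0.13), C8-C6 at 1.68 Å (0.79), N2-C3 at 1.49 Å (0.96).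

What is the sequence? There are two bonds to be given up, one at C8 and one at N2, and one new bond that joins these two atoms. The calculation finds that along the path N2-C3 lags behind C8-N2, and that along the path C8-C6 changes before N2-C3.

Where on this stretch is the top? According to the calculation, the transition state lies at 62% of the stretch of the path in which the bonds change.

How high is it? The climb comes out as a barrier of 36.1 kcal/mol in electronic energy above the minimum at the reactant end of the path at B3LYP-D3(BJ)/def2-SVP in the gas phase. A single-point energy on the same geometries gives a barrier of 42.5 kcal/mol in electronic energy above the minimum at the reactant end of the path at ωB97M-V/def2-TZVP//B3LYP-D3(BJ)/def2-SVP in the gas phase.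

Beyond the top the bond to watch is the one between the nitrogen and the bridgehead C3, next to the state of the other two. The calculation gives that at 74% of the stretch of the path in which the bonds change the electronic energy at B3LYP-D3(BJ)/def2-SVP in the gas phase is 28.6 kcal/mol above the minimum at the reactant end of the path, with C8-N2 at 1.42 Å (bond order 0.93), C8-C6 at 2.19 Å (0.13), N2-C3 at 1.76 Å (0.48).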